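Both reactants are five-membered carbon rings with two double bonds and a silyl group: `Fc1ccc([C:4]2=[CH:9][CH:6]=[CH:8][C@@H:2]2[SiH3:5])cc1` and `CO[C:4]1=[CH:9][CH:6]=[CH:8][C@@H:2]1[SiH3:5]`. C2 carries the silyl group and one hydrogen. Its ring neighbour C4 is a doubly bonded carbon, and it carries the group that varies: the 4-fluorophenyl group in one member and the methoxy group in the other.

What has to happen? The silyl group moves from C2 to C4: Si5-C2 breaks and Si5-C4 forms, giving `Fc1ccc([C:4]2([SiH3:5])[CH:9]=[CH:6][CH:8]=[CH:2]2)cc1` and `CO[C:4]1([SiH3:5])[CH:9]=[CH:6][CH:8]=[CH:2]1`. In the same step C2-C8 and C9-C6 rise to double bonds, while C4-C9 and C6-C8 drop to single bonds. The varied group therefore stands on an atom that gains a bond.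

What would one expect from the structures? The methoxy group should push a lone pair into the diene of the reactant, and that donation would be largely switched off as C4 pyramidalizes. The forecaster reasoned that the methoxy group would thus stabilize the reactant more than the transition state. The forecaster argued that the 4-fluorophenyl group would conjugate with the diene more weakly than an oxygen lone pair. The forecaster also pictured silicon going partially positive and the ring partially negative during the shift; a methoxy group should disfavor that charge, while an aryl ring should accommodate it. The forecaster expected the 4-fluorophenyl member to have the lower barrier and guessed a size for the gap.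

The level is ωB97M-V/def2-TZVP//B3LYP-D3(BJ)/def2-SVP in the gas phase and the energies are given in electronic energy, unless something else is named; a barrier is counted from the reactant at its lowest located minimum. The blind forecast that the 4-fluorophenyl member would have the lower barrier holds: the barrier in electronic energy above the reactant at its lowest located minimum at ωB97M-V/def2-TZVP//B3LYP-D3(BJ)/def2-SVP in the gas phase for the methoxy member, 19.3 kcal/mol, is higher than that for the 4-fluorophenyl member, 14.5 kcal/mol. On the size of the gap, the blind forecast of 2.0 kcal/mol for the gap by which the 4-fluorophenyl member would lie below the other, both barriers taken in electronic energy above the reactant at its lowest located minimum at ωB97M-V/def2-TZVP//B3LYP-D3(BJ)/def2-SVP in the gas phase, came out 2.8 kcal/mol too small. Going from one member to the other, the barrier in electronic energy above the reactant at its lowest located minimum at ωB97M-V/def2-TZVP//B3LYP-D3(BJ)/def2-SVP in the gas phase of the 4-fluorophenyl member lies 4.8 kcal/mol below that of the methoxy member.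

How do the two transition states look at the bond that forms on the substituted carbon? By bond order is meant the Wiberg bond order in the IAO basis, at B3LYP-D3(BJ)/def2-SVP. The optimised structures have an Si5-C4 distance of 2.16 Å at the transition state of the 4-fluorophenyl member and an Si5-C4 distance of 2.13 Å at the transition state of the methoxy member. For its bond order, the share of its change in bond order that Si5-C4 has made at the transition state of the methoxy member, 59%, is larger than that at the transition state of the 4-fluorophenyl member, 53%.

And the bond that breaks at C2? Si5-C2 at the transition state of the methoxy member, 2.24 Å, is longer than that bond at the transition state of the 4-fluorophenyl member, 2.18 Å. In bond order, the share of its change in bond order that Si5-C2 has made at the transition state of the 4-fluorophenyl member, 53%, is smaller than that at the transition state of the methoxy member, 61%.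

How do the two bonds compare within each member? Si5-C4 at the transition state of the 4-fluorophenyl member, 2.16 Å, and Si5-C2, 2.18 Å, are about the same, and Si5-C2 at the transition state of the methoxy member, 2.24 Å, is longer than Si5-C4, 2.13 Å. As for position on the path, the transition state of the 4-fluorophenyl member is central, and the transition state of the methoxy member is late.

Where does the step end? The reaction energy in electronic energy between the separate, relaxed molecules of the two sides at ωB97M-V/def2-TZVP//B3LYP-D3(BJ)/def2-SVP in the gas phase for the 4-fluorophenyl member, 5.5 kcal/mol, is lower than that for the methoxy member, 14.1 kcal/mol.

How far does the difference in barriers hang on the method? The barrier in electronic energy above the reactant at its lowest located minimum at B3LYP-D3(BJ)/def2-SVP in the gas phase for the 4-fluorophenyl member, 17.1 kcal/mol, is lower than that for the methoxy member, 20.9 kcal/mol.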